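On seeing `CCC[C:9]1=[C:4](C)[CH2:5][C:7](=[O:1])[CH2:3]1>>CCC[C:9]([C:4](C)=[CH2:5])=[CH2:3].[C-:7]#[O+:1]`, the forecaster reasoned that C3-C7 and C5-C7 should break in one event. As drawn, from left to right, this step is a cheletropic loss of carbon monoxide from a cyclic ketone to a diene. What does the drawing itself settle, before anything is granted? The five-membered ring holds C7 between the methylene carbons C3 and C5, and C7 carries O1 as a ketone. The propyl group stands on C9 and the methyl group on C4, and these two ring carbons share the double bond. On the right-hand side C7 and O1 have left as carbon monoxide, C7-O1 rises to a triple bond, C4-C9 drops to a single bond, and C5-C4 and C9-C3 rise to double bonds. The drawing leaves open how stretched the two breaking bonds are at the top of the path, whether they keep pace, and how high that top lies.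

The forecaster reasoned that with both alkyl groups on the inner carbons the two breaking bonds should lengthen nearly in step. It expected each bond to be stretched beyond a normal single bond yet still unsevered. The forecaster concluded that this should place the transition state at the centre of the path. The forecaster argued that the barrier should answer to two carbon-carbon single bonds breaking at once. The forecaster judged the payoff from a stable diene and carbon monoxide to be modest.

Each of these claims needs its own evidence, and geometry can be checked with the least fuss. The calculation begins from a C5-C7 distance of 1.53 Å at the reactant end of the path and a C3-C7 distance of 1.53 Å. How far has each bond stretched at the top of the path? The optimised structure has a C5-C7 distance of 2.12 Å at the transition state, and the forecast of 2.12 Å for C5-C7 came out exactly right, which counts as a hit. The other bond shows a C3-C7 distance of 2.11 Å. The forecast of 2.18 Å for C3-C7 came out 0.07 Å too long, which counts as a hit.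

Is this structure a true top, with one motion across it? It has a single imaginary frequency of 502i cm-1. Of the stretching of the two breaking bonds in the imaginary mode, C5-C7 makes up 50%, and of the stretching of the two breaking bonds in the imaginary mode, C3-C7 makes up 50%.

The next measure is the bond order. The bond orders are of Wiberg's kind, in the IAO basis and the charges are IAO charges, at B3LYP-D3(BJ)/def2-SVP. The two breaking bonds carry a C5-C7 bond order of 0.41 at the transition state and a C3-C7 bond order of 0.41. The bonds of the forming diene show a C5-C4 bond order of 1.41, a C9-C3 bond order of 1.40 and a C4-C9 bond order of 1.35. The carbon-oxygen bond stands at a C7-O1 bond order of 2.24. The atom leaving with O1 appears as C7 with a charge of 0.39 e at the reactant end of the path and then as C7 with a charge of 0.20 e at the transition state.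

Do the breaking bonds keep pace, and does the path stop anywhere on the way? C5-C7 and C3-C7 are about equally far along at the transition state, and along the path C5-C7 and C3-C7 change together. The path has a single stage. How far along is the whole event at the top? On average the two breaking bonds stand at 58% of their change in bond order at the transition state. The blind forecast that the transition state would be central holds: the transition state is central.

Energies remain to be asked about, and the level is M06-2X/def2-TZVP//B3LYP-D3(BJ)/def2-SVP in the gas phase and the energies are given in free energy (harmonic, 1 M), unless something else is named; a barrier is counted from the reactant at its lowest located minimum. What does the whole change cost? The two sides differ by a reaction energy in free energy (harmonic, 1 M) between the separate, relaxed molecules of the two sides at M06-2X/def2-TZVP//B3LYP-D3(BJ)/def2-SVP in the gas phase that comes to 13.5 kcal/mol. How high is the top of the path? The barrier in free energy (harmonic, 1 M) above the reactant at its lowest located minimum in the gas phase, always with the saddle point and the minima on both sides as optimised at B3LYP-D3(BJ)/def2-SVP, comes to 54.7 kcal/mol at B3LYP-D3(BJ)/def2-SVP, 54.1 kcal/mol at B3LYP/6-31G(d), 63.3 kcal/mol at ωB97X-D/def2-SVP, 59.4 kcal/mol at ωB97X-D/def2-TZVP and 54.4 kcal/mol at M06-2X/def2-TZVP. The blind forecast of 50.0 kcal/mol for the barrier in free energy (harmonic, 1 M) above the reactant at its lowest located minimum at M06-2X/def2-TZVP//B3LYP-D3(BJ)/def2-SVP in the gas phase came out 4.4 kcal/mol too low.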